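In `C1CC12[CH:9]=[CH:3][CH:8]=[CH:7]2.C[C:6](c1ccccc1)=[S:4]>>C[C@@:6]1(c2ccccc2)[C@H:9]2C3(CC3)[C@H:7]([CH:8]=[CH:3]2)[S:4]1`, a cyclopropane ring and a phenyl group stand next to the reacting atoms. The left side holds two molecules. The diene `[CH:3]1=[CH:9]C2([CH:7]=[CH:8]1)CC2` is a five-membered carbon ring with C9-C3 and C8-C7 as its double bonds; its remaining ring atom is a spiro carbon, shared with the cyclopropane ring and bonded to both diene ends, C9 and C7. The thiocarbonyl compound `C[C:6](=[S:4])c1ccccc1` has a carbon, C6, doubly bonded to the sulfur atom S4, and C6 bears a methyl group and the phenyl group. The right side holds one molecule, `C[C@]1(c2ccccc2)S[C@H]2C=C[C@@H]1C21CC1`. The step drawn here, read from left to right, is a hetero-Diels-Alder reaction of a diene with a thiocarbonyl compound.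

Two bonds form: C9-C6 joins one diene end to the thiocarbonyl carbon, and C7-S4 joins the other diene end to sulfur. C6-S4 drops to a single bond. C9-C3 and C8-C7 each drop to a single bond, while C3-C8 rises to a double bond. The new bonds close a six-membered ring of C9, C3, C8, C7, S4 and C6, with sulfur as its one heteroatom. The spiro carbon links C9 and C7 across this ring, so the product is bicyclic, and the cyclopropane ring stands on its one-carbon bridge. In the product, C6 carries four non-hydrogen substituents, one of them the new partner C9. The drawing of the product assigns a configuration at each of C6, C9 and C7.

A single level serves throughout, B3LYP-D3(BJ)/def2-SVP in the gas phase, for geometries and harmonic frequencies too; both reaction energies are differences between the separate, relaxed molecules of the two sides, product side less reactant side; the class is one in which two molecules become one. This step has an electronic reaction energy of -18.1 kcal/mol; with zero-point energy it stands at -15.1 kcal/mol: a correction of +3.0 kcal/mol. Zero-point energy is what vibrations hold even at absolute zero, and the correction is its change from the reactant side to the product side; two molecules end as one, so free motion has turned into further vibrations, and the product side holds more zero-point energy. Taking every class together, over 30,156 computed steps in which two molecules become one, none larger than 28 non-hydrogen atoms, the correction has a median of +4.5 kcal/mol, and four in five lie between +3.4 kcal/mol and +5.6 kcal/mol; without a class to go by, the rule by the count of molecules gives the estimate: the electronic reaction energy plus 4.5 kcal/mol, with a margin of 1.1 kcal/mol. That margin comes from the classes counted, most of them cycloadditions, and holds less often outside them. For the 160 steps counted in this class alone the correction has a median of +3.9 kcal/mol and spans +3.1 kcal/mol to +4.7 kcal/mol in four cases of five; the step told here stands under that range. On a further step of the class the estimate of the reaction energy with zero-point energy is its electronic reaction energy plus 3.9 kcal/mol, with a margin of 0.8 kcal/mol, and at least four in five of the counted corrections lie that near the median; neither margin says how accurate a reaction energy is at this level: each measures the spread of the correction. On this step, by the count of molecules alone, -18.1 kcal/mol plus 4.5 kcal/mol gives -13.6 kcal/mol, which lies 1.5 kcal/mol from the computed -15.1 kcal/mol: outside the count's margin of 1.1 kcal/mol. By the class's rule the estimate is -18.1 kcal/mol plus 3.9 kcal/mol, or -14.2 kcal/mol: a gap of 0.9 kcal/mol to the computed -15.1 kcal/mol, outside that rule's margin of 0.8 kcal/mol; on this step the class's rule is the closer of the two.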